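`N=[C:4]=[CH2:7].C#C[C:5](=O)[CH3:8]`

The forecaster reasoned that this step is a group transfer through four centres. It pictured C7 attacking C5 while the methyl carbon C8 leaves C5 and settles on C4. The forecaster argued that a methyl group should be a poor migrating group, since it would have neither a lone pair nor a pi system to bridge the two carbons in transit. It reasoned that the partial bonds of C8 would both be weak, so the cost should be high. The forecaster thought that the carbonyl and alkyne groups on C5 would help the approach of C7, but it judged that this would leave the core difficulty untouched. For the geometry, the forecaster expected C7-C5 to be stretched yet clearly interacting, since the attack should run somewhat in front of the methyl transfer. It pictured the methyl carbon roughly midway between its two homes, so C8-C4 should be a little longer than C7-C5. The forecaster concluded that a saddle point with its bonds roughly midway should count as central.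

Now let us put the structures on the board and name things. We write `N=[C:4]=[CH2:7].C#C[C:5](=O)[CH3:8]>>[H]/N=[C:4](/[CH2:7][C:5](=O)C#C)[CH3:8]`, and partner A is `C#C[C:5]([CH3:8])=O`, which bears C5 and C8, and partner B is `[CH2:7]=[C:4]=N`, which bears C4 and C7. Reading the drawing, C7-C5 forms, C8-C4 forms and C8-C5 breaks. The atoms C4, C7, C5 and C8 make the ring of four atoms at the transition state. In the product, C4 carries the methyl group and the imine nitrogen, and C7 is a methylene between C4 and the ketone carbon C5.

We begin with the geometry of the optimised saddle point, which has a single imaginary frequency of 743i cm-1. On the side of the attack we find C7-C5 measuring 1.62 Å at the transition state, against C7-C5 measuring 1.52 Å at the product end of the path. The blind forecast of 2.10 Å for C7-C5 at the transition state was 0.48 Å too long. On the methyl side the structure shows C8-C4 measuring 2.34 Å and C8-C5 measuring 1.91 Å. The methyl carbon thus sits nearer to C5 than the forecaster's guess of roughly midway had placed it. For the bond to the new home of the methyl group, the forecast of 2.20 Å for C8-C4 was 0.14 Å too short, which counts as a hit.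

How far have the bonds come? A word on terms: by bond order is meant the Wiberg bond order in the IAO basis, by charge the IAO charge, at B3LYP-D3(BJ)/def2-SVP. Then C7-C5 has made 83% of its change in bond order at the transition state, while C8-C4 has made 19% of its change in bond order. For the bond that the methyl group gives up, C8-C5 has made 44% of its change in bond order. As for the sequence, along the path C7-C5 changes before C8-C4. Averaging is what places the saddle point on the path: on average the three forming and breaking bonds stand at 49% of their change in bond order at the transition state. The blind forecast that the transition state would be central holds: the saddle point is central.

What moves in the imaginary mode? Here C8-C5 makes up 64% of the stretching of the three forming and breaking bonds in the imaginary mode, and C7-C5 makes up 11% of the stretching of the three forming and breaking bonds in the imaginary mode. Electron density shifts between the molecules as well: partner A has taken up 0.45 e of charge at the transition state.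

That leaves the height of the climb, and we fix our convention: what follows is electronic energy at ωB97M-V/def2-TZVP on geometries from B3LYP-D3(BJ)/def2-SVP in the gas phase wherever nothing else is named, with each barrier counted from the complex of the two partners. Where does the cost sit? We split the energy at the saddle point into its parts, and the 58.4 kcal/mol of electronic energy to distort partner A, the 19.6 kcal/mol of electronic energy to distort partner B and the electronic interaction energy of -17.0 kcal/mol between them add up to the barrier of 61.0 kcal/mol in electronic energy above the separated molecules at B3LYP-D3(BJ)/def2-SVP in the gas phase. Across the path as a whole, the calculation finds a reaction energy of -27.4 kcal/mol in electronic energy between the minima at the two ends of the path at ωB97M-V/def2-TZVP//B3LYP-D3(BJ)/def2-SVP in the gas phase. The climb itself comes out as a 67.5 kcal/mol barrier in electronic energy above the complex of the two partners at ωB97M-V/def2-TZVP//B3LYP-D3(BJ)/def2-SVP in the gas phase. Against that number, the blind forecast of 55.0 kcal/mol for the barrier in electronic energy above the complex of the two partners at ωB97M-V/def2-TZVP//B3LYP-D3(BJ)/def2-SVP in the gas phase was 12.5 kcal/mol too low.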